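On seeing `[H]/N=[C:9](\[NH:5]O)[NH:6][CH:4]=C`, the forecaster thought of a fragmentation in which the vinyl carbon C4 would pass from one nitrogen to the other. As drawn, C9 carries three nitrogen atoms: an imine nitrogen, N5 with its hydroxyl group, and N6 with the vinyl group. The products are `C=[CH:4][NH:5]O` and `N=[C:9]=[NH:6]`. To get from one side to the other, N5-C4 forms, N6-C4 breaks and N5-C9 breaks. The reacting atoms C4, N5, C9 and N6 make up a ring of four atoms at the transition state.

The forecaster reasoned that a shift of a vinyl carbon between two neighbouring nitrogen atoms through so small a ring would be electronically poor. It argued that the orbital phases of the migrating carbon and of the amidine system should overlap badly, so that the transition state would profit little from cyclic delocalisation. Some help was expected from the lone pairs on N6 and on the imine nitrogen, which should support the cumulene developing at C9. The oxygen on N5 was thought to make that nitrogen a tolerable leaving group. The forecaster concluded that the barrier should still be a high one. For the geometry, the forecaster assumed that the saddle point would sit midway along the path. It reasoned that bond breaking should run a little ahead of bond making, because two bonds break for one that forms. The forming bond was therefore expected to be clearly longer than a normal single bond, and the breaking bond to C4 was expected to be stretched but still interacting.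

The geometry of the saddle point comes before its energy. In the starting structure the vinyl carbon is bound to its original nitrogen, with N6-C4 at 1.39 Å at the reactant end of the path. The optimised saddle point has N6-C4 at 1.79 Å at the transition state. On this breaking bond, the forecast of 1.80 Å for N6-C4 is 0.01 Å longer than the calculated value and counts as a hit. The new bond to the hydroxyl-bearing nitrogen is the next distance to ask about. The same structure shows N5-C4 at 1.66 Å, and the bond ends as N5-C4 at 1.39 Å at the product end of the path. The blind forecast of 2.05 Å for N5-C4 at the transition state is 0.39 Å longer than the calculated value. The third bond of the ring has N5-C9 at 1.42 Å at the reactant end of the path and N5-C9 at 1.53 Å at the transition state.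

How far has each bond changed at this point? A convention is needed here: by bond order is meant the Wiberg bond order in the IAO basis, by charge the IAO charge, at B3LYP-D3(BJ)/def2-SVP. Counted in this way, N5-C4 has covered 59% of the way to its product bond order at the transition state, and N6-C4 has covered 52% of the way to its product bond order. For the bond from the central carbon to N5, N5-C9 has covered 23% of the way to its product bond order. Along the path N5-C9 lags behind N5-C4, and along the path N5-C9 lags behind N6-C4. By these bond orders, the forecast that bond breaking would run a little ahead of bond making does not hold. The fourth edge of the ring carries an N6-C9 bond order of 1.35 at the transition state. The charges of the two nitrogen atoms can be followed as well. The calculation assigns N5 with a charge of -0.23 e at the reactant end of the path and N5 with a charge of 0.00 e at the transition state. Its partner appears as N6 with a charge of -0.30 e at the reactant end of the path and N6 with a charge of -0.45 e at the transition state. The vibration that carries the molecule across the saddle point has a single imaginary frequency of 589i cm-1; of the stretching of the three forming and breaking bonds in the imaginary mode, N6-C4 makes up 64%. On average the three forming and breaking bonds stand at 45% of their change in bond order at the transition state. As to where the saddle point lies on the path, the blind forecast that the transition state would be central holds: the saddle point is central.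

What remains is the height of the saddle point. For everything that comes now, energies are given in electronic energy at M06-2X/def2-TZVP//B3LYP-D3(BJ)/def2-SVP in the gas phase, unless something else is named, and a barrier is counted from the minimum at the reactant end of the path. The two fragments are reached with a reaction energy of 20.0 kcal/mol in electronic energy between the minima at the two ends of the path at M06-2X/def2-TZVP//B3LYP-D3(BJ)/def2-SVP in the gas phase. Passage through the ring of four atoms requires a barrier of 75.6 kcal/mol in electronic energy above the minimum at the reactant end of the path at M06-2X/def2-TZVP//B3LYP-D3(BJ)/def2-SVP in the gas phase. Set against this number, the blind forecast of 42.0 kcal/mol for the barrier in electronic energy above the minimum at the reactant end of the path at M06-2X/def2-TZVP//B3LYP-D3(BJ)/def2-SVP in the gas phase lies 33.6 kcal/mol under the calculated value.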